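`O=[C:3]=[C:5](Cl)Cl.CC(C)(c1ccoc1)[C:8]#[CH:4]`

Two chlorine atoms sit on C5 of the ketene `O=[C:3]=[C:5](Cl)Cl`, and C5 is doubly bonded to C3, which bears a doubly bonded oxygen atom. In the alkyne `CC(C)(c1ccoc1)[C:8]#[CH:4]`, the terminal carbon C4 bears one hydrogen atom, and its triply bonded partner C8 bears a carbon that holds two methyl groups and a furan ring. That five-membered ring is attached through a carbon with no bond to the ring oxygen. The product side is the single molecule `CC(C)(c1ccoc1)[C:8]1=[CH:4][C:3](=O)[C:5]1(Cl)Cl`. The step drawn here, read from left to right, is a [2+2] cycloaddition of a ketene with an alkyne to a cyclobutenone.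

Two new bonds separate the sides. C5-C8 is a new bond between the chlorine-bearing carbon of the ketene and the alkyne carbon with the substituent. C3-C4 is a new bond between the carbonyl carbon and the alkyne carbon with the hydrogen atom. The four-membered ring that closes runs C3, C4, C8, C5, and the carbonyl group stands on it at C3, directly next to the two chlorine atoms on C5. C5-C3 drops to a single bond, so one of the two links drawn between these atoms is gone. C4-C8, a triple bond on the reactant side, is drawn as the double bond of the ring, so one of its three links is gone as well.

All energies are electronic energies in the gas phase; by reaction energy is meant the difference between the separate, relaxed molecules of the two sides; one set of geometries, optimised at B3LYP-D3(BJ)/def2-SVP, serves both levels. At B3LYP/def2-SVP this step's reaction energy is -52.0 kcal/mol; at B3LYP-D3(BJ)/def2-SVP it is -61.5 kcal/mol; the shift is -9.5 kcal/mol. Among the 108 steps counted for this class, the same change of level shifts the reaction energy by -6.2 kcal/mol in the median, by -8.9 kcal/mol to -4.2 kcal/mol in eight of ten; this step, one of those counted, lies under that span. Given a further step of the class, its reaction energy at B3LYP/def2-SVP less 6.2 kcal/mol stands for the one at B3LYP-D3(BJ)/def2-SVP, give or take 2.7 kcal/mol (how far that span reaches from its median); that margin is on the change of level alone. On this step: -52.0 kcal/mol less 6.2 kcal/mol gives -58.2 kcal/mol; the value computed at B3LYP-D3(BJ)/def2-SVP is -61.5 kcal/mol, 3.3 kcal/mol away, outside the margin; the rule aside, 9.5 kcal/mol separates the value at B3LYP/def2-SVP from the value at B3LYP-D3(BJ)/def2-SVP.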